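What is the barrier of the step `CS[C:4](=[S:6])[O:8][C@@:9]1(C2CCC2)CC[CH2:2]1>>CS[C:4]([SH:6])=[O:8].C1CC([C:9]2=[CH:2]CC2)C1`, and how does its value depend on the starting point of the count and on the level of theory?

In the reactant, `CS[C:4](=[S:6])[O:8][C:9]1(C2CCC2)CC[CH2:2]1`, O8 links C9 to C4. C4 also carries S6 as a double bond and a second sulfur that bears a methyl group. C9 holds no hydrogen: its four neighbours are O8, a cyclobutyl group and two carbons of a four-membered ring. One of these two ring carbons is C2, which bears H2.

As drawn, H2 moves from C2 to S6. The H2-S6 bond forms, and the C2-H2 and C9-O8 bonds break. C2-C9 rises to a double bond, O8-C4 rises to a double bond and C4-S6 drops to a single bond. At the transition state the reacting atoms form a ring of six atoms.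

As drawn, from left to right, this step is a Chugaev elimination.

From the structures one would expect the tertiary carbon C9 to ease the break of C9-O8. The forecaster reasoned that carbocation-like character at C9 would lower the barrier. It reasoned that taking a hydrogen from a four-membered ring would work against this. The forecaster judged the transfer of hydrogen from carbon to the soft sulfur to be the hard part. For the overall energy, the forecaster expected the new carbon-oxygen double bond and the new sulfur-hydrogen bond to outweigh the bonds lost. It expected the new double bond inside a four-membered ring to cost part of that gain. It expected the reaction to release energy overall.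

For what comes next, unless something else is named, barriers are counted from the reactant at its lowest located minimum and given in electronic energy, in the gas phase, at ωB97M-V/def2-TZVP//B3LYP-D3(BJ)/def2-SVP.

The calculation finds a 37.5 kcal/mol barrier at ωB97M-V/def2-TZVP//B3LYP-D3(BJ)/def2-SVP in the gas phase, in electronic energy, above the reactant at its lowest located minimum. The blind forecast of 34.0 kcal/mol for the barrier in electronic energy above the reactant at its lowest located minimum at ωB97M-V/def2-TZVP//B3LYP-D3(BJ)/def2-SVP in the gas phase lies 3.5 kcal/mol under the calculated value.

A second starting point is the end of the path itself, a minimum of its own. From there the same saddle point carries a 34.9 kcal/mol barrier at ωB97M-V/def2-TZVP//B3LYP-D3(BJ)/def2-SVP in the gas phase, in electronic energy, above the minimum at the reactant end of the path.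

Now the level of theory: with the saddle point and the minima on both sides kept as optimised at B3LYP-D3(BJ)/def2-SVP, the barrier in electronic energy above the reactant at its lowest located minimum in the gas phase comes to 30.7 kcal/mol at B3LYP-D3(BJ)/def2-SVP, 37.6 kcal/mol at M06-2X/6-311+G(d,p), 33.8 kcal/mol at PBE0-D3(BJ)/def2-SVP, 32.7 kcal/mol at PBE0-D3(BJ)/def2-TZVP and 37.5 kcal/mol at ωB97M-V/def2-TZVP. Three shifts against the level of the geometries can be read from this series. From B3LYP-D3(BJ)/def2-SVP to M06-2X/6-311+G(d,p)//B3LYP-D3(BJ)/def2-SVP the barrier, counted from the reactant at its lowest located minimum, rises by 6.9 kcal/mol; both barriers are in electronic energy in the gas phase. Next, from B3LYP-D3(BJ)/def2-SVP to PBE0-D3(BJ)/def2-SVP//B3LYP-D3(BJ)/def2-SVP the barrier, counted from the reactant at its lowest located minimum, rises by 3.1 kcal/mol; both barriers are in electronic energy in the gas phase. Then, from B3LYP-D3(BJ)/def2-SVP to PBE0-D3(BJ)/def2-TZVP//B3LYP-D3(BJ)/def2-SVP the barrier, counted from the reactant at its lowest located minimum, rises by 2.0 kcal/mol; both barriers are in electronic energy in the gas phase.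

The step closes with a reaction energy of 10.3 kcal/mol at ωB97M-V/def2-TZVP//B3LYP-D3(BJ)/def2-SVP in the gas phase, in electronic energy, between the minima at the two ends of the path. The path also carries a reaction energy of 10.2 kcal/mol at B3LYP-D3(BJ)/def2-SVP in the gas phase, in electronic energy, between the minima at the two ends of the path. The calculation adds a reaction energy of 17.5 kcal/mol at ωB97M-V/def2-TZVP//B3LYP-D3(BJ)/def2-SVP in the gas phase, in electronic energy, between the separate, relaxed molecules of the two sides. The blind forecast of -10.0 kcal/mol for the reaction energy in electronic energy between the separate, relaxed molecules of the two sides at ωB97M-V/def2-TZVP//B3LYP-D3(BJ)/def2-SVP in the gas phase lies 27.5 kcal/mol under the calculated value.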